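Picture yourself handed two drawings and nothing else. On seeing them, the forecaster thought of a shift of the formyl group from carbon to nitrogen. Here is the step with its labels: `[H]/[N:3]=[C:5](\OC=O)[CH:6]=O>>O=C[O+]=[C-:5][NH:3][CH:6]=O`. Read it off with me. In the reactant `[H]/[N:3]=[C:5](\OC=O)[CH:6]=O`, the carbon C5 carries three things: the imine nitrogen N3, an oxygen that leads on to a formyl group, and the formyl carbon C6. In the product `O=C[O+]=[C-:5][NH:3][CH:6]=O`, C6 has left C5 and sits on N3. So N3-C6 forms and C5-C6 breaks, and the three reacting atoms make a ring of three at the saddle point.

What did the forecaster make of the product? The forecaster pictured C5 in the product as a divalent carbon, held up only by lone-pair donation from its two neighbours. The forecaster judged the oxygen neighbour to be a weak helper, since its lone pair should already be drawn toward its own carbonyl group. The forecaster reasoned that turning the imine into such a species would cost a great deal of energy. From that cost, the forecaster inferred that the transition state would lie late, with the formyl group all but handed over to nitrogen.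

How did it get to a barrier? The forecaster assumed that the way back from the product would need only a small climb. The forward barrier was therefore expected to be the cost of the product plus that small increment.

And the geometry? For a late bridged arrangement, the forecaster expected the forming bond to be already fairly short, though still longer than a normal amide bond would be. The breaking bond, the forecaster thought, should be stretched well past a normal single bond.

Now you turn to the calculation, and you begin with distances. The breaking bond starts out with C5-C6 measuring 1.51 Å at the reactant end of the path. The forming bond ends up with N3-C6 measuring 1.41 Å at the product end of the path. Between these two ends, the saddle point shows lengths of 1.64 Å for N3-C6 and 1.74 Å for C5-C6 at the transition state. It carries a single imaginary frequency of 454i cm-1. Which bond moves in that mode? The calculation gives a split in which N3-C6 makes up 63% of the stretching of the two forming and breaking bonds in the imaginary mode.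

How far along is each bond? A word on terms before you answer: by bond order is meant the Wiberg bond order in the IAO basis, by charge the IAO charge, at B3LYP-D3(BJ)/def2-SVP. With that settled, the calculation gives N3-C6 with a bond order of 0.61 at the transition state and C5-C6 with a bond order of 0.57. The third edge of the ring is there as well, and the calculation gives N3-C5 with a bond order of 1.61. Put as progress, N3-C6 stands at 56% of its change in bond order, and C5-C6 stands at 41% of its change in bond order. As an average, the two forming and breaking bonds have made 49% of their change in bond order on average. The calculation also gives a synchronicity of 0.84 at the transition state, and the path has a single stage.

Does charge move around the ring? On the carbon that is left by the formyl group, the calculation gives 0.30 e on C5 at the reactant end of the path and then 0.17 e on C5 at the transition state.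

Now the energies, and you need the convention for them: what follows is electronic energy at M06-2X/def2-TZVP on geometries from B3LYP-D3(BJ)/def2-SVP in the gas phase wherever nothing else is named, with each barrier counted from the minimum at the reactant end of the path. How high is the saddle point? The calculation finds that the same saddle point gives a barrier in electronic energy above the minimum at the reactant end of the path in the gas phase of 54.4 kcal/mol at B3LYP-D3(BJ)/def2-SVP, 54.5 kcal/mol at ωB97M-V/def2-TZVP and 53.9 kcal/mol at M06-2X/def2-TZVP. And where does the product end of the path lie? There the calculation gives a reaction energy of 19.0 kcal/mol in electronic energy between the minima at the two ends of the path at M06-2X/def2-TZVP//B3LYP-D3(BJ)/def2-SVP in the gas phase. At this level, the climb back from that product minimum is larger than the small one the forecaster assumed.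

You can now go through the guesses one at a time. On the height of the climb: the blind forecast of 52.0 kcal/mol for the barrier in electronic energy above the minimum at the reactant end of the path at M06-2X/def2-TZVP//B3LYP-D3(BJ)/def2-SVP in the gas phase came out 1.9 kcal/mol too low, which counts as a hit. On the forming bond: the blind forecast of 1.70 Å for N3-C6 at the transition state came out 0.06 Å too long, which counts as a hit. On the breaking bond: the forecast of 2.05 Å for C5-C6 came out 0.31 Å too long. On where the saddle point sits along the path: the blind forecast that the transition state would be late does not hold: the transition state is central.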